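The bonds to make in `CC(=O)[C:1]#[N+:4][N-:8]C.FC(F)(F)[C:7]#[CH:9]>>CC(=O)[c:1]1[n:4][n:8](C)[c:7](C(F)(F)F)[cH:9]1` are C1-C9 and N8-C7, and no bond has to break outright. On the left stands a nitrile imine, with a triple bond between C1 and N4, a formal positive charge on N4 and a formal negative charge on N8. C1 carries the acetyl group and N8 carries a methyl group. The partner is a terminal alkyne: C7 carries the trifluoromethyl group, C9 carries the hydrogen, and a triple bond joins the two carbons. The ends of the nitrile imine are C1 and N8, and the labels say which end goes where: C1 bonds to C9, the carbon with the hydrogen, and N8 bonds to C7, the carbon with the trifluoromethyl group. Walk around the product and the ring reads C1, N4, N8, C7, C9, then back to C1, a pyrazole of five ring atoms. As drawn, the methyl group on N8 and the trifluoromethyl group on C7 stand on neighbouring ring atoms, and the acetyl group on C1 has C9 and its hydrogen next door. N4 carries no substituent, and both formal charges are gone from the drawing. The two triple bonds, C1-N4 and C9-C7, both end up as ring bonds of the pyrazole, and N4-N8 stays in place as a ring bond. Neither the acetyl group nor the trifluoromethyl group has a bond of its own that changes. At the saddle point, the reacting atoms C1, N4, N8, C7 and C9 form a ring of five atoms. What a chemist planning this reaction wants from the calculation is the height of that pass.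

Each number in a solvent rests on single points at the gas-phase geometries, in electronic energy at B3LYP-D3(BJ)/def2-SVP, and is set against the gas phase; the barrier is counted from the complex of the two partners; up to 0.5 kcal/mol counts as about the same. For this ring closure the calculation gives a barrier of 6.8 kcal/mol in the gas phase. With the conductor-like model, acetonitrile raises the barrier by 0.1 kcal/mol; toluene raises it by 0.1 kcal/mol: both count as about the same as in the gas phase. With SMD, acetonitrile lowers the barrier by 0.1 kcal/mol; toluene leaves it unchanged to the tenth of a kcal/mol: both count as about the same as in the gas phase. Which of the two continuum models is used, the conductor-like one or SMD, moves the barrier by no more than 0.5 kcal/mol for either solvent. The charges are IAO charges. The labelled atoms are, as drawn, the ring atoms of the pyrazole, with C1, C7 and C9 as its carbons and N4 and N8 as its nitrogens, and the bonds that change at them are C1-C9 and N8-C7, which form, and C1-N4, C9-C7 and N4-N8, which stay in place with a changed bond order. At the transition state the labelled atoms bear 0.16 e less charge, signs aside, than at the reactant end of the path. In every 100 steps computed alike whose labelled atoms bear over 0.10 e less charge, signs aside, at the transition state, acetonitrile in the conductor-like model lowers the barrier in 31, raises it in 33 and leaves it about the same in 36: this step belongs to the 36 with about the same barrier; in SMD acetonitrile leaves this step's barrier about the same.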